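What barrier separates the two structures of this step, `Cn1cnc(C#N)c1/N=C/c1c(O)c[c:5](O)[cH:1][c:8]1[O:4][C:9](C)(C)[CH:2]=[CH2:10]>>Cn1cnc(C#N)c1/N=C/C1=C(O)C=[C:5](O)[C@H:1]([CH2:10][CH:2]=[C:9](C)C)[C:8]1=[O:4]`?

In kind, the step is the Claisen rearrangement of an allyl aryl ether.

Which bonds have to change outright? In the reactant, O4 links the ring carbon C8 to C9. C9 carries two methyl groups and C2, and C2 is double-bonded to the terminal carbon C10. Two bonds are at stake: C10-C1 forms and C9-O4 breaks.

Which groups stand at the reacting atoms? C1 is a ring carbon with one hydrogen, bonded to C8 and to C5, and C5 bears a hydroxyl group. The other ring neighbour of C8 bears the imine group. In the product, C1 carries its hydrogen and the new chain, and it has left the flat drawing of the ring as a saturated carbon.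

What else must the drawn bonds do? O4-C8 rises to a double bond, and C2-C9 rises to a double bond. C10-C2 turns into a single bond. The ring bonds C8-C1 and C1-C5 each drop to a single bond.

How long are the two decisive bonds at the saddle point? Two reference lengths come from the calculated minima: a C9-O4 distance of 1.46 Å in the path's first minimum and a C10-C1 distance of 1.57 Å at the product end of the path. The saddle point has 2.26 Å for C10-C1 and 2.15 Å for C9-O4 at the saddle point.

And what do their bond orders say? Here, the Wiberg bond orders were computed with GFN2-xTB. The optimised structure has a bond order of 0.28 for C10-C1 in the transition structure and a bond order of 0.25 for C9-O4.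

What about the bonds that only change their order? Around C1, the computation yields a bond order of 1.21 for C8-C1 and a bond order of 1.25 for C1-C5. At O4 there is a bond order of 1.46 for O4-C8. In the chain, the structure shows a bond order of 1.36 for C2-C9 and a bond order of 1.54 for C10-C2.

How high, then, is the barrier, and where does the step finish? Now the energies: barriers count from the path's first minimum, in gas-phase electronic energy, unless said otherwise. A neural network potential named OrbMol v2 produced energies and structures. The reactant faces a 28.9 kcal/mol barrier. The step closes with a -1.0 kcal/mol reaction energy, between the path's two minima. A single starting conformer lies behind the barrier. The potential was built to copy ωB97M-V with def2-TZVPD. A fit to DFT on similar steps lowered the energy of the saddle point by three tenths of a kcal/mol.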